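The bond that has to break in `CC(C)C[C:9]1=[CH:2][CH:1]=[CH:8][CH2:4][S:6]1>>CC(C)C[C:9](/[CH:2]=[CH:1]\[CH:8]=[CH2:4])=[S:6]` is S6-C4. As drawn, from left to right, this step is a six-electron ring opening of a 2H-thiopyran, in which the bond from sulfur to the saturated ring carbon breaks, to an open-chain thiocarbonyl compound with a cis middle double bond. The reactant is a six-membered ring of one sulfur atom and five carbon atoms, running S6, C9, C2, C1, C8, C4 and back to S6, with double bonds drawn at C2-C9 and C8-C1. C4 is the methylene carbon of the ring, and C9 is the ring carbon that carries the isobutyl group. The product is an open chain of these six ring atoms, with S6 at one end and C4 at the other. The product side joins no pair of atoms that was unconnected in the reactant: its new bonds are new double bonds between atoms already joined. S6-C9 rises to a double bond, and this is the thiocarbonyl group of the product, with the isobutyl group on its carbon. C1-C2 rises to a double bond, the cis one in the middle of the chain. C4-C8 rises to a double bond, and C4 becomes a methylene end with two hydrogen atoms. C8-C1 drops to a single bond. C2-C9 drops to a single bond. The class is one in which one molecule becomes another; both reaction energies are differences between the reactant and the product, each at its lowest located minimum, product side less reactant side; geometries, harmonic frequencies and energies are all computed at B3LYP-D3(BJ)/def2-SVP in the gas phase. This step's reaction energy: 15.3 kcal/mol in electronic energy, 14.4 kcal/mol with zero-point energy; the correction is -0.9 kcal/mol. Zero-point energy is what vibrations hold even at absolute zero; the number of molecules stays the same, so no free motion is traded for vibration: the correction comes from vibrations that have grown stiffer or softer. Over 14,077 computed steps of every class in which one molecule becomes another (up to 26 non-hydrogen atoms), the median correction is 0.0 kcal/mol, four in five from -0.9 kcal/mol to +1.8 kcal/mol; for a step whose class is not counted, that gives: the electronic reaction energy as it stands, margin 1.8 kcal/mol. In this one class 290 steps are counted: median correction -1.0 kcal/mol, four fifths of them between -1.2 kcal/mol and -0.8 kcal/mol; this step's own correction lies inside that range. To estimate the reaction energy with zero-point energy of a further step of this class, take 1.0 kcal/mol off its electronic reaction energy and allow 0.2 kcal/mol (how far that range reaches from its median); a margin here is on the correction alone, not on the reaction energy's own accuracy. This step by the coarser rule: 15.3 kcal/mol unchanged, against 14.4 kcal/mol from the calculation, a gap of 0.9 kcal/mol, inside that rule's margin of 1.8 kcal/mol. By the class's rule the estimate is 15.3 kcal/mol less 1.0 kcal/mol, or 14.3 kcal/mol: a gap of 0.1 kcal/mol to the computed 14.4 kcal/mol, inside that rule's margin of 0.2 kcal/mol; on this step the class's rule is the closer of the two.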